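Start with what is drawn. In `CC(=O)[N-:6][N+:3](C)=[CH2:8]` the methylene carbon C8 is doubly bonded to the positively charged N3, which also carries a methyl group, and the negatively charged N6 next to it bears an acetyl group. In `N#CC[CH:1]=[CH2:2]` the double bond C1-C2 ends in an unsubstituted methylene, C2, while C1 carries a methylene group with a cyano group on it. To reach `CC(=O)[N:6]1[N:3](C)[CH2:8][C@@H:1](CC#N)[CH2:2]1`, C8-C1 forms and N6-C2 forms. C8-N3 drops to a single bond, and so does C1-C2. The product ring has five members, and the cyanomethyl arm ends up on the carbon next to C8. The transition state located for this step is the endo one.

How high is the climb to that saddle point? Which kind of energy is meant, and from where is it counted? To fix the convention: the level is ωB97M-V/def2-TZVP//B3LYP-D3(BJ)/def2-SVP in the gas phase and the energies are given in electronic energy, unless something else is named; a barrier is counted from the separated molecules.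

On that footing the calculation gives a barrier of 11.3 kcal/mol in electronic energy above the separated molecules at ωB97M-V/def2-TZVP//B3LYP-D3(BJ)/def2-SVP in the gas phase. With the vibrational ground level included, the same saddle point shows a barrier of 12.9 kcal/mol in electronic energy with zero-point energy above the separated molecules at ωB97M-V/def2-TZVP//B3LYP-D3(BJ)/def2-SVP in the gas phase. The enthalpy of activation is the heat content of the transition state minus that of the starting materials, thermal terms included. For this step it comes out as a barrier of 12.2 kcal/mol in enthalpy above the separated molecules at ωB97M-V/def2-TZVP//B3LYP-D3(BJ)/def2-SVP in the gas phase.

What does the next kind of energy bring? The harmonic treatment yields a barrier of 26.1 kcal/mol in free energy (harmonic, 1 atm) above the separated molecules at ωB97M-V/def2-TZVP//B3LYP-D3(BJ)/def2-SVP in the gas phase. Handling the soft vibrations in the other way, one finds a barrier of 26.5 kcal/mol in free energy (low modes after Grimme, 1 atm) above the separated molecules at ωB97M-V/def2-TZVP//B3LYP-D3(BJ)/def2-SVP in the gas phase. With the other standard state, that last figure becomes a barrier of 24.6 kcal/mol in free energy (low modes after Grimme, 1 M) above the separated molecules at ωB97M-V/def2-TZVP//B3LYP-D3(BJ)/def2-SVP in the gas phase.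

From where else can the climb be counted? With the other starting point, the step has a barrier of 13.1 kcal/mol in electronic energy above the complex of the two partners at ωB97M-V/def2-TZVP//B3LYP-D3(BJ)/def2-SVP in the gas phase. In free energy from the same zero, it has a barrier of 15.9 kcal/mol in free energy (low modes after Grimme, 1 atm) above the complex of the two partners at ωB97M-V/def2-TZVP//B3LYP-D3(BJ)/def2-SVP in the gas phase. How far apart do the two zeros lie at the level used for the geometry? There, counted from the complex of the two partners the barrier in electronic energy at B3LYP-D3(BJ)/def2-SVP in the gas phase is 3.6 kcal/mol higher than counted from the separated molecules. The depth of the complex is no sharp number here: in a double-zeta basis close partners borrow each other's basis functions, and that lowers both the complex and the transition state by a few kcal/mol against the separated molecules.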